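`CC(C)[N+:3](=[CH2:9])[B-:1](F)(F)[CH2:4]/[CH:8]=[CH:7]/C>>CC(C)[N:3]([CH2:9][C@H:7](C)[CH:8]=[CH2:4])[B:1](F)F`

`COC[N+:3](=[CH2:9])[B-:1](F)(F)[CH2:4]/[CH:8]=[CH:7]/C>>COC[N:3]([CH2:9][C@@H:7](C)[CH:8]=[CH2:4])[B:1](F)F`

The two reactions shown share their class: either one, taken from left to right as drawn, is a transfer of the allyl group from boron to the imine carbon within the adduct of an allylborane with an imine, over a ring of six, giving an aminoborane.

The single change between the two structures is the group on N3: the isopropyl member carries an isopropyl group there, the methoxymethyl member a methoxymethyl group. On the left-hand side of each reaction stands one molecule with a formal plus charge on N3 and a formal minus charge on B1. N3 is double-bonded to the methylene carbon C9 and single-bonded to B1. B1 also holds two fluorines and the butenyl chain, which starts at C4 and has its double bond between C8 and C7, with a methyl group on C7. On the right-hand side stands again one molecule, this time with no formal charges. It has one bond that the left-hand side lacks, C7-C9, and C4-B1 is lost. C8-C4 rises to a double bond, C7-C8 drops to a single bond, and N3-C9 drops to a single bond. On both sides, the changed group sits directly on N3, an atom whose bonds change. The isopropyl member joins N3 through its central carbon, which bears two methyl groups. The methoxymethyl member joins N3 through a methylene carbon, which bears the oxygen, and the oxygen bears a methyl group.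

Only the medium changes; the reaction energies stay electronic and at B3LYP-D3(BJ)/def2-SVP; in the solvent model no structure is relaxed again: reactants and products stand as optimised in the gas phase; one definition serves both members: right-hand side less left-hand side, taken between the reactant and the product, each at its lowest located minimum; lower means further towards the negative; at 1.0 kcal/mol or less apart, two reaction energies are too close to call.

In the gas phase the isopropyl member shows a reaction energy of -21.1 kcal/mol, the methoxymethyl member one of -27.5 kcal/mol: a difference of 6.4 kcal/mol, and the methoxymethyl member lies lower.

The reaction energies in a conductor-like polarizable continuum model of toluene are -18.0 kcal/mol (the isopropyl member) and -24.5 kcal/mol (the methoxymethyl member): the methoxymethyl member is lower in reaction energy by 6.5 kcal/mol.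

Subtracting the isopropyl member's reaction energy from the methoxymethyl member's gives the energy of a formal exchange: the methoxymethyl member's reaction forwards, the isopropyl member's backwards.

The shifts from the gas phase to the conductor-like model of toluene are +3.1 kcal/mol (the isopropyl member) and +3.0 kcal/mol (the methoxymethyl member); the difference reads -6.4 kcal/mol in the gas phase and -6.5 kcal/mol in the conductor-like model of toluene and so changes by 0.1 kcal/mol.

Within the class (182 counted pairs from 134 reactions), a reaction energy shifts by 3.0 kcal/mol in the median, a difference by 0.3 kcal/mol (sizes only); eight in ten differences change by 0.6 kcal/mol at most; 102 pairs can be ranked in the gas phase, and in the conductor-like model of toluene the ranking is unchanged in 95, reversed in none and lost, as too close, in 7; this pair is one of the pairs counted for the class.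

For a pair of the class that was not counted, no correction is applied: the difference in the gas phase is taken over in the conductor-like model of toluene, and eight times out of ten that misses by 0.6 kcal/mol or less; in 95 of the 102 ranked pairs the lower member stays the same; single reaction energies are shifted at least twice as much, 3.0 kcal/mol against 0.3 kcal/mol in the median; agreement between the two settings is counted; the accuracy of the continuum model is a separate matter.

This pair: a change of 0.1 kcal/mol in the difference, within the 0.6 kcal/mol that covers eight pairs in ten; the methoxymethyl member stays the lower member, in the gas phase and in the conductor-like model of toluene.

How often such an estimate holds was counted on some computed cases of the class; for further cases it may hold less often.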